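I start with the drawing: `c1[cH:7][c:8](O)c2ncccc2c1CNCCCNCc1ccc(O)c2c1cccn2.[CH3:2]>>C(NCc1c2cccnc2c(cc1)O)CCNCC1=c2cccnc2=[C:8](O)[C@@H:7]([CH3:2])[CH]1`. C7 carries one hydrogen and has two ring neighbours. One of them is C8, which bears the hydroxyl group. The other is a ring carbon with one hydrogen, and next to that stands the ring carbon that bears the methylene of the chain. That chain holds two amine nitrogens and links to a second, identical ring system. The incoming partner is the methyl radical, and its carbon is C2.

The drawing shows an attack of a small carbon radical at a carbon of a six-membered aromatic ring.

Now the bonds. One bond forms: C7-C2. None breaks as drawn. In the product C7 has its hydrogen, C2 and two ring neighbours, all on single bonds. C8-C7 is an aromatic ring bond in the substrate and falls to a single bond in the product. The radical centre of the product is drawn on the ring carbon beside C7.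

I have two questions on geometry. How long is C7-C2 at the transition state? And what does C8-C7 look like there? I take the ring bond in the reactant: the substrate has a C8-C7 length of 1.36 Å at the reactant end of the path. The optimised saddle structure has C7-C2 of length 2.24 Å in the transition state and C8-C7 at 1.39 Å at the transition state. The other side of the step has C7-C2 measuring 1.54 Å at the product end and C8-C7 at 1.48 Å in the path's last minimum.

How high is the climb? Energies next: barriers start from the separated molecules, in gas-phase electronic energy. A neural network potential named OrbMol v2 provided both energies and geometries. The climb comes out as a 7.4 kcal/mol barrier. Where does the step finish? The calculation puts it at a -23.5 kcal/mol reaction energy between the separate, relaxed molecules of the two sides. The path began from a single initial conformer. The potential imitates ωB97M-V in def2-TZVPD. The energy of the separated reactants was raised by four tenths of a kcal/mol, to agree with DFT on like steps.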